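`[H]/[N:6]=[CH:3]/C.N[C:9](O)=[O:8]`

Start with the ring of four reacting atoms at the saddle point of this step: C3, N6, C9 and O8. As drawn, the reaction is `[H]/[N:6]=[CH:3]/C.N[C:9](O)=[O:8]>>C[CH:3]1[O:8][C:9](N)(O)[NH:6]1`. The bonds that change in this step: a carbon-nitrogen bond forms, a carbon-oxygen bond forms, a carbon-nitrogen double bond becomes a single bond and a carbon-oxygen double bond becomes a single bond; the members of its class, steps that start from two molecules, drawn from a public data set and recomputed here, share this pattern. For the class it counts which bonds change and which of them share an atom, nothing else in the molecules; no member has more than 9 non-hydrogen atoms.

What are the two molecules, then? The first is an imine: C3 carries a methyl group and one hydrogen and is double-bonded to N6, and N6 carries one hydrogen. The second is carbamic acid: C9 carries an amino group and a hydroxyl group and is double-bonded to O8. Count the non-hydrogen atoms: the imine brings three, the acid brings four, and the product holds all seven.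

Which atom joins which? N6 of the imine joins C9 of the acid, so N6-C9 is a new bond. O8 of the acid joins C3 of the imine, so C3-O8 is a new bond. And the double bonds? C3-N6 drops to a single bond, and C9-O8 drops to a single bond.

What is new in the product? It is a four-membered ring in which N6 and O8 each link C3 to C9. C3 now bears the methyl group, one hydrogen, N6 and O8; C9 bears the amino group, the hydroxyl group, N6 and O8.

One level throughout, B3LYP-D3(BJ)/def2-SVP, geometries and harmonic frequencies included; 298.15 K, ideal gases at 1 atm each; in this class two molecules meet at the saddle point; each barrier is taken from the separated molecules. The Gibbs free energy of activation is the electronic barrier plus the changes in zero-point energy and thermal enthalpy, plus the entropy term, which is minus the temperature times the change in entropy. For this step the calculation gives 49.2 kcal/mol in electronic energy and 63.3 kcal/mol in free energy: its correction is +14.1 kcal/mol. Two molecules become one unit at the saddle point, so free motion turns into vibration: the entropy term alone comes to +13.9 kcal/mol. +14.1 kcal/mol is the median correction over 46 of the class's steps, and +12.8 kcal/mol to +15.1 kcal/mol holds four in five of them; the step told here lies inside that range. The rule to carry over: electronic barrier plus 14.1 kcal/mol gives the barrier in free energy, within 1.3 kcal/mol for at least four in five counted steps. 49.2 kcal/mol plus 14.1 kcal/mol makes 63.3 kcal/mol; computed: 63.3 kcal/mol; the gap, 0.0 kcal/mol, lies inside the margin.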